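In the triazine `NC(=O)[c:6]1nc[cH:8][n:4][n:5]1` the carboxamide group sits on C6, a ring carbon bonded to N5 on one side and to the unlabelled ring nitrogen on the other, while C8 carries a hydrogen and is bonded to N4. In the alkyne `CC(C)OC[C:7]#[CH:2]` C2 is the terminal carbon with its one hydrogen, and C7 bears a methylene group whose oxygen links it to an isopropyl group. The reaction as drawn is `NC(=O)[c:6]1nc[cH:8][n:4][n:5]1.CC(C)OC[C:7]#[CH:2]>>CC(C)OC[c:7]1[cH:8]cn[c:6](C(N)=O)[cH:2]1.[N:4]#[N:5]`. The step drawn here, read from left to right, is a Diels-Alder reaction of a triazine or pyridazine with an alkyne in which dinitrogen leaves in the same kinetic step. From the saddle point the path followed at this level leads down to the aromatic ring and dinitrogen and passes the bicyclic adduct's geometry without stopping at a minimum.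

On the product side stand the pyridine `CC(C)OC[c:7]1[cH:8]cn[c:6](C(N)=O)[cH:2]1` and dinitrogen `[N:4]#[N:5]`. Two new carbon-carbon bonds are drawn: C6-C2 forms, and C8-C7 forms. Two bonds of the triazine are gone: C6-N5 breaks, and N4-C8 breaks. N4 and N5 are the two atoms of the dinitrogen molecule, joined by a triple bond. C2 and C7, the atoms of the triple bond in the alkyne, are neighbours in the new six-membered ring, which runs from C6 through C2, C7 and C8 to an unlabelled carbon and the unlabelled nitrogen. Two of its atoms come from the alkyne and four from the triazine. In the pyridine the carboxamide group stands on the carbon next to the ring nitrogen, and the isopropoxymethyl group stands on C7, opposite that nitrogen. C2, with its hydrogen, lies between these two substituted carbons.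

The geometries come from B3LYP-D3(BJ)/def2-SVP and stay the same at both levels; all energies are electronic energies in the gas phase; a reaction energy is the difference between the separate, relaxed molecules of the two sides. From B3LYP/def2-SVP to B3LYP-D3(BJ)/def2-SVP this step's reaction energy goes from -103.8 kcal/mol to -107.6 kcal/mol; the shift is -3.8 kcal/mol. For this class (296 counted steps), the shift has its median at -4.1 kcal/mol; -5.8 kcal/mol to -3.1 kcal/mol holds eight of ten; among those counted, this step lies inside that span. For a further step in this class, the estimate of the reaction energy at B3LYP-D3(BJ)/def2-SVP is the value at B3LYP/def2-SVP less 4.1 kcal/mol, allowing 1.7 kcal/mol (how far that span reaches from its median); it is the shift's spread that the margin measures: how near either level comes to the true value is another matter. Applied to this step, the rule turns -103.8 kcal/mol into -107.9 kcal/mol (less 4.1 kcal/mol), where B3LYP-D3(BJ)/def2-SVP gives -107.6 kcal/mol; the two values lie 0.3 kcal/mol apart, inside the margin; without the median shift the two values lie 3.8 kcal/mol apart.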